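Look at the groups on the reacting atoms in `COC(=O)[C:3]1=[C:4](c2cccc(F)c2)[C@H:6]2O[C@@H:9]1[CH:8]=[CH:7]2>>COC(=O)[C:3]#[C:4]c1cccc(F)c1.o1[cH:6][cH:7][cH:8][cH:9]1`. C3 carries the methyl ester group, and C4 carries a fluorophenyl ring with the fluorine in the meta position. Each of these two alkene carbons is bonded to a bridgehead carbon: C3 to C9, and C4 to C6. What do the bridgeheads carry? Each has one hydrogen and the bridging oxygen, and between them runs the other double bond of the bicycle, C7 to C8.

Which bonds must change? Two bonds break, C6-C4 and C9-C3. C3-C4 rises to a triple bond in the alkyne. The bridging oxygen stays with C6, C7, C8 and C9 in the five-membered ring of furan, where C6-C7 and C8-C9 rise to double bonds and C7-C8 drops to a single bond. The step drawn here, read from left to right, is a retro-Diels-Alder loss of an alkyne from a 7-oxanorbornadiene to a furan.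

The saddle point of this step and the minima on both sides were optimised at B3LYP-D3(BJ)/def2-SVP, and every other level here is a single point on those geometries. What do you want to know? How high is the barrier at each level, how far apart are the numbers, and what becomes of the reaction energy? Barriers are counted from the reactant at its lowest located minimum; unless something else is named they are given in electronic energy, in the gas phase, at B3LYP-D3(BJ)/def2-SVP.

Take the shifts before the barriers themselves. For the first single point, in electronic energy in the gas phase, the change from B3LYP-D3(BJ)/def2-SVP to M06-2X/6-311+G(d,p)//B3LYP-D3(BJ)/def2-SVP raises the barrier, counted from the reactant at its lowest located minimum, by 2.5 kcal/mol. Next, in electronic energy in the gas phase, the change from B3LYP-D3(BJ)/def2-SVP to ωB97X-D/6-311+G(d,p)//B3LYP-D3(BJ)/def2-SVP raises the barrier, counted from the reactant at its lowest located minimum, by 6.6 kcal/mol. And for the final single point, in electronic energy in the gas phase, the change from B3LYP-D3(BJ)/def2-SVP to ωB97X-D/def2-TZVP//B3LYP-D3(BJ)/def2-SVP raises the barrier, counted from the reactant at its lowest located minimum, by 5.8 kcal/mol.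

How high is the barrier itself, then? The barrier in electronic energy above the reactant at its lowest located minimum in the gas phase, always with the saddle point and the minima on both sides as optimised at B3LYP-D3(BJ)/def2-SVP, comes to 35.7 kcal/mol at B3LYP-D3(BJ)/def2-SVP, 38.2 kcal/mol at M06-2X/6-311+G(d,p), 42.3 kcal/mol at ωB97X-D/6-311+G(d,p) and 41.6 kcal/mol at ωB97X-D/def2-TZVP.

Now the two sides of the reaction, the bicycle against the alkyne and furan. You start with an 18.7 kcal/mol reaction energy in electronic energy between the separate, relaxed molecules of the two sides at B3LYP-D3(BJ)/def2-SVP in the gas phase. Next stands a 17.4 kcal/mol reaction energy in electronic energy between the separate, relaxed molecules of the two sides at M06-2X/6-311+G(d,p)//B3LYP-D3(BJ)/def2-SVP in the gas phase. Then comes a 19.5 kcal/mol reaction energy in electronic energy between the separate, relaxed molecules of the two sides at ωB97X-D/6-311+G(d,p)//B3LYP-D3(BJ)/def2-SVP in the gas phase. The final single point gives a 17.0 kcal/mol reaction energy in electronic energy between the separate, relaxed molecules of the two sides at ωB97X-D/def2-TZVP//B3LYP-D3(BJ)/def2-SVP in the gas phase.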